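The one bond that has to break in `COc1cccc([C@@:6]2(C)[CH:1]=[CH:4][O:9]2)c1>>COc1cccc(/[C:6](C)=[CH:1]/[CH:4]=[O:9])c1` is O9-C6. In the same step, O9-C4 rises to a double bond, C1-C6 rises to a double bond and C4-C1 drops to a single bond. Nothing links two atoms that were unconnected in the reactant.

As drawn, from left to right, this step is a four-electron ring opening of a 2H-oxete.

What sits around these atoms? The reactant holds a four-membered ring. Its atoms are O9, C4, C1 and C6, joined in that order and back to O9. C6 carries a methyl group and a benzene ring with a methoxy group meta to C6, while C4 and C1 each carry one hydrogen. The open questions all concern the way from this ring to the open chain.

How far does O9-C6 open on the way to the saddle point? The path starts from an O9-C6 distance of 1.49 Å at the reactant end of the path and arrives at an O9-C6 distance of 2.07 Å at the transition state.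

How do the four changing bonds stand at that point? Here, by bond order is meant the Wiberg bond order in the IAO basis, by charge the IAO charge, at B3LYP-D3(BJ)/def2-SVP. The saddle point has O9-C6 with a bond order of 0.42 at the transition state, and O9-C6 has made 57% of its change in bond order. The other three bonds of the ring show O9-C4 with a bond order of 1.36, C1-C6 with a bond order of 1.14 and C4-C1 with a bond order of 1.55.

Where between reactant and product does this structure lie? The transition state is central. The path runs in one stage.

Which end of the opening bond takes up electrons? The calculation places a charge of -0.38 e on O9 at the reactant end of the path, and then a charge of -0.47 e on O9 at the transition state. At the other end stand a charge of 0.25 e on C6 at the reactant end of the path, and then a charge of 0.24 e on C6 at the transition state.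

How high is the climb? For the energies, the level is ωB97M-V/def2-TZVP//B3LYP-D3(BJ)/def2-SVP in the gas phase and the energies are given in electronic energy with zero-point energy, unless something else is named; a barrier is counted from the reactant at its lowest located minimum. The step has a barrier of 23.5 kcal/mol in electronic energy with zero-point energy above the reactant at its lowest located minimum at ωB97M-V/def2-TZVP//B3LYP-D3(BJ)/def2-SVP in the gas phase.

What does a surrounding continuum do to that climb? Going from the gas phase to a conductor-like polarizable continuum model of acetonitrile at B3LYP-D3(BJ)/def2-SVP, in electronic energy, lowers the barrier, counted from the reactant at its lowest located minimum, by 2.5 kcal/mol. Going from the gas phase to a conductor-like polarizable continuum model of toluene at B3LYP-D3(BJ)/def2-SVP, in electronic energy, lowers the barrier, counted from the reactant at its lowest located minimum, by 1.3 kcal/mol.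

Where does the step end? With the ring open, the calculation arrives at a -23.1 kcal/mol reaction energy in electronic energy with zero-point energy between the separate, relaxed molecules of the two sides at ωB97M-V/def2-TZVP//B3LYP-D3(BJ)/def2-SVP in the gas phase.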